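A: In `FC(F)[C:8]#[N+:4][CH-:9]/[CH:7]=[CH:2]\[CH3:6]>>FC(F)/[CH:8]=[N:4]/[CH:9]=[CH:7]\[CH:2]=[CH2:6]`, H6-C8 forms and H6-C6 breaks. Along the chain, C6-C2 rises to a double bond, C2-C7 drops to a single bond, C7-C9 rises to a double bond, and N4-C8 drops from a triple to a double bond.

B: What do we call this step?

A: The step drawn here, read from left to right, is a [1,6] shift of hydrogen from a methyl group, cis to the dipole on the far carbon of the vinyl group, to the nitrile carbon of a C-vinyl nitrile ylide, giving a 2-azatriene.

B: Then what is "the barrier" of this saddle point? Which kind of energy do we quote, and where does the count start?

A: One convention comes ahead of any number: energies are given in electronic energy at ωB97M-V/def2-TZVP//B3LYP-D3(BJ)/def2-SVP in the gas phase and a barrier is counted from the reactant at its lowest located minimum, unless something else is named. On that footing, the calculation places the saddle point at a 16.1 kcal/mol barrier at ωB97M-V/def2-TZVP//B3LYP-D3(BJ)/def2-SVP in the gas phase, in electronic energy, above the reactant at its lowest located minimum.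

B: What happens when zero-point energy enters?

A: The step then has a 14.0 kcal/mol barrier at ωB97M-V/def2-TZVP//B3LYP-D3(BJ)/def2-SVP in the gas phase, in electronic energy with zero-point energy, above the reactant at its lowest located minimum. Going from electronic energy to electronic energy with zero-point energy at B3LYP-D3(BJ)/def2-SVP in the gas phase lowers the barrier, counted from the reactant at its lowest located minimum, by 2.1 kcal/mol.

B: What is the enthalpy of activation, exactly?

A: It is the heat taken up at constant pressure in passing from the reactant to the transition state, with vibrational and thermal terms included. For this hydrogen shift, the calculation arrives at a 13.1 kcal/mol barrier at ωB97M-V/def2-TZVP//B3LYP-D3(BJ)/def2-SVP in the gas phase, in enthalpy, above the reactant at its lowest located minimum. Going from electronic energy to enthalpy at B3LYP-D3(BJ)/def2-SVP in the gas phase lowers the barrier, counted from the reactant at its lowest located minimum, by 3.0 kcal/mol.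

B: And harmonic free energy?

A: That count comes to a 15.5 kcal/mol barrier at ωB97M-V/def2-TZVP//B3LYP-D3(BJ)/def2-SVP in the gas phase, in free energy (harmonic, 1 atm), above the reactant at its lowest located minimum. Going from electronic energy to free energy (harmonic, 1 atm) at B3LYP-D3(BJ)/def2-SVP in the gas phase moves the barrier, counted from the reactant at its lowest located minimum, by 0.6 kcal/mol: the two values count as about the same.

B: How do the low modes enter?

A: With the treatment after Grimme, the step has a 15.2 kcal/mol barrier at ωB97M-V/def2-TZVP//B3LYP-D3(BJ)/def2-SVP in the gas phase, in free energy (low modes after Grimme, 1 atm), above the reactant at its lowest located minimum. Going from electronic energy to free energy (low modes after Grimme, 1 atm) at B3LYP-D3(BJ)/def2-SVP in the gas phase moves the barrier, counted from the reactant at its lowest located minimum, by 0.9 kcal/mol: the two values count as about the same.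

B: What about the standard state?

A: The harmonic count becomes a 15.5 kcal/mol barrier at ωB97M-V/def2-TZVP//B3LYP-D3(BJ)/def2-SVP in the gas phase, in free energy (harmonic, 1 M), above the reactant at its lowest located minimum. The treatment after Grimme becomes a 15.2 kcal/mol barrier at ωB97M-V/def2-TZVP//B3LYP-D3(BJ)/def2-SVP in the gas phase, in free energy (low modes after Grimme, 1 M), above the reactant at its lowest located minimum.

B: Is there a second place to start the count?

A: Yes, the path has its own end, and from there the step has a 14.8 kcal/mol barrier at ωB97M-V/def2-TZVP//B3LYP-D3(BJ)/def2-SVP in the gas phase, in electronic energy, above the minimum at the reactant end of the path.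

B: Where does the step lead?

A: The step has a -23.7 kcal/mol reaction energy at ωB97M-V/def2-TZVP//B3LYP-D3(BJ)/def2-SVP in the gas phase, in electronic energy, between the minima at the two ends of the path.

B: It also carries a -17.8 kcal/mol reaction energy at B3LYP-D3(BJ)/def2-SVP in the gas phase, in electronic energy, between the minima at the two ends of the path.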